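Notes for later, structures first. In `CC(C)/[CH:1]=[N+:9]1/CCC(=O)[N-:2]1` the isopropyl group sits on C1, which also bears one hydrogen. C1 is double-bonded to N9, and N9 carries the plus charge. N9 is bonded to N2, which carries the minus charge, and N2 sits next to the carbonyl carbon. The ring of that molecule has five members: two nitrogens, two methylene carbons and the carbonyl carbon. The partner `C[N:6]=[CH2:5]` has a methyl group on N6, and N6 is double-bonded to C5, a methylene end that bears two hydrogens.

In the product `CC(C)[C@@H:1]1[N:9]2CCC(=O)[N:2]2[N:6](C)[CH2:5]1`, C1 is bonded to C5 and N2 is bonded to N6, so two bonds form: C1-C5 and N2-N6. C1-N9 drops to a single bond, and C5-N6 drops to a single bond. The drawing of the product carries neither formal charge, and N9, N2 and N6 stand there as a chain of three nitrogens. The isopropyl group stays on C1 and the methyl group stays on N6. The transition state of this path is endo: the methyl group on N6 points to the side of N9.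

The step drawn here, read from left to right, is a 1,3-dipolar cycloaddition of an azomethine imine to an imine. This way round is one of two ways in which these two partners could add; calculation alone does not settle which way such partners take in an experiment.

Now the calculation. Energies are given in electronic energy at B3LYP-D3(BJ)/def2-SVP in the gas phase and a barrier is counted from the complex of the two partners, unless something else is named. By bond order is meant the Wiberg bond order in the IAO basis, by charge the IAO charge.

Where does the transition state lie on the path? 41% of the stretch of the path in which the bonds change lies before the transition state. How far have the bond changes come at the transition state? Judged by how far the bond changes have come at the transition state, 42% on average (under 40% early, over 60% late), the transition state is central; the per cent of the stretch says where it lies on the way, which is another measure. Look at C1 with C5 and at N2 with N6: the point at 41% of the stretch of the path in which the bonds change has an electronic energy at B3LYP-D3(BJ)/def2-SVP in the gas phase of 25.9 kcal/mol above the complex of the two partners, with 1.86 Å for C1-C5 (bond order 0.58), 2.42 Å for N2-N6 (0.25).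

How high is the climb to the transition state? The calculation has a 25.9 kcal/mol barrier in electronic energy above the complex of the two partners at B3LYP-D3(BJ)/def2-SVP in the gas phase. Next to it stands a 30.5 kcal/mol barrier in electronic energy above the complex of the two partners at ωB97M-V/def2-TZVP//B3LYP-D3(BJ)/def2-SVP in the gas phase.

Do C1-C5 and N2-N6 change together or one after the other? Along the path C1-C5 changes before N2-N6. Bond by bond, C1-C5 is half changed at 37% of the stretch of the path in which the bonds change, and N2-N6 is half changed at 65% of that stretch. Which new bond has come further at the transition state? At the transition state, N2-N6 is less advanced than C1-C5. The path runs in one stage.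

Then the same atoms, C1 with C5 and N2 with N6: the point at 73% of the stretch of the path in which the bonds change has an electronic energy at B3LYP-D3(BJ)/def2-SVP in the gas phase of 19.0 kcal/mol above the complex of the two partners, with 1.58 Å for C1-C5 (bond order 0.91), 1.95 Å for N2-N6 (0.59). The point at 73% of that stretch is not the path's end: its energy stands 21.0 kcal/mol above the minimum at the product end of the path. Last comes a reaction energy of -2.0 kcal/mol in electronic energy between the minima at the two ends of the path at B3LYP-D3(BJ)/def2-SVP in the gas phase.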